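Start with what sits on or next to the reacting atoms in `C1CC1[N+:1](=[CH2:6])[O-:3].C[C:2]([N+](=O)[O-])=[CH2:8]>>C[C@:2]1([N+](=O)[O-])[CH2:6][N:1](C2CC2)[O:3][CH2:8]1`. The step drawn here, read from left to right, is a 1,3-dipolar cycloaddition of a nitrone to an alkene. The nitrone `[CH2:6]=[N+:1]([O-:3])C1CC1` has a positively charged nitrogen, N1, which carries a cyclopropyl group, a three-membered ring of carbons joined to N1 through one of its corners. N1 also carries the negatively charged oxygen O3 and is double-bonded to C6. That carbon has two hydrogens and nothing else, so it is a bare methylene end. The alkene `[CH2:8]=[C:2](C)[N+](=O)[O-]` has its double bond between C2 and C8. C2 carries a methyl group and a nitro group, the latter joined through its nitrogen, and has no hydrogen of its own. C8 is a methylene end with two hydrogens. One alkene carbon therefore carries both substituents and the other carries neither. The nitro group and the cyclopropyl group take no part in the bond changes as drawn.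

Two bonds form. C6-C2 is a new bond, joining the methylene end of the nitrone to the alkene carbon that carries the methyl and nitro groups. O3-C8 is the second new bond, joining the nitrone oxygen to the methylene end of the alkene. C6-N1 drops to a single bond, and C2-C8 drops to a single bond. The transition state of this step is endo, with the reacting atoms in a ring of five atoms.

New in `C[C@@:2]1([N+](=O)[O-])[CH2:8][O:3][N:1](C2CC2)[CH2:6]1` is a saturated ring of five atoms, made up of one oxygen, one nitrogen and three carbons. The charges on N1 and O3 are gone, and C2 is drawn with a defined configuration.

Counted from the separated molecules: electronic energies, gas phase, geometries from B3LYP-D3(BJ)/def2-SVP throughout. This step's barrier reads 11.4 kcal/mol at B3LYP/def2-SVP and 3.0 kcal/mol at B3LYP-D3(BJ)/def2-SVP, a move by -8.4 kcal/mol. In its class, 299 steps computed alike, the same change comes to -8.6 kcal/mol in the median and to between -10.1 kcal/mol and -7.3 kcal/mol in eight of ten: this step lies inside that span. For a next step of this class computed alike: add the class's median to the barrier at B3LYP/def2-SVP and allow for 1.5 kcal/mol: so near the sum came to the barrier at B3LYP-D3(BJ)/def2-SVP in eight of ten or more of these steps. On this step itself 11.4 kcal/mol with the median added gives 2.8 kcal/mol, 0.2 kcal/mol from the 3.0 kcal/mol at B3LYP-D3(BJ)/def2-SVP: within that allowance.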